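How can one and the same saddle point have several different barriers?

Let us start with the bonds in the step itself, `CO[C:4](=[CH2:7])/[CH:5]=[CH:6]/N(C)C.C[C:2]#[C:1]C#N>>CO[C:4]1=[CH:5][C@@H:6](N(C)C)[C:2](C)=[C:1](C#N)[CH2:7]1`. Two bonds form, C7-C1 and C6-C2, and they close a ring of six atoms. In the same step, C7-C4 drops to a single bond, C5-C6 drops to a single bond, C4-C5 rises to a double bond, and C1-C2 drops to a double bond. C6 carries the dimethylamino group, C1 the cyano group, C2 the methyl group and C4 the methoxy group.

The step drawn here, read from left to right, is a Diels-Alder reaction with an alkyne as the dienophile.

Now to your question. A barrier is a difference between the saddle point and a chosen zero, computed with a chosen method. So we have three things to ask. How high is the saddle point? From where is the climb counted? What happens to the number when the method changes?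

Here is our convention: unless something else is named, barriers are counted from the separated molecules and given in electronic energy, in the gas phase, at ωB97M-V/def2-TZVP//B3LYP-D3(BJ)/def2-SVP. With that settled, the computed step has a barrier of 23.3 kcal/mol above the separated molecules, in electronic energy at ωB97M-V/def2-TZVP//B3LYP-D3(BJ)/def2-SVP in the gas phase.

Next, the starting point. The two partners also form a complex, and that complex is a minimum at the reactant end of the path, a starting point of its own. The same saddle point carries a barrier of 26.6 kcal/mol above the complex of the two partners, in electronic energy at ωB97M-V/def2-TZVP//B3LYP-D3(BJ)/def2-SVP in the gas phase. How far apart do the two zeros lie at the method that produced the geometries?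

Counted from the complex of the two partners the barrier in electronic energy at B3LYP-D3(BJ)/def2-SVP in the gas phase is 4.5 kcal/mol higher than counted from the separated molecules. One caution: in a basis of this size each partner borrows the other's basis functions once the two are close, which lowers the complex and the transition state by a few kcal/mol against the separated molecules (basis-set superposition).

Now hold the structures still and change only the method. Keeping the structures of the saddle point and of the minima on both sides as B3LYP-D3(BJ)/def2-SVP gave them, the barrier in electronic energy above the separated molecules in the gas phase is 17.5 kcal/mol at B3LYP-D3(BJ)/def2-SVP, 20.2 kcal/mol at B3LYP-D3(BJ)/def2-TZVP, 22.4 kcal/mol at M06-2X/6-311+G(d,p), 21.0 kcal/mol at ωB97X-D/def2-SVP and 23.3 kcal/mol at ωB97M-V/def2-TZVP.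

Three of those values also appear as shifts. Stated that way, with B3LYP-D3(BJ)/def2-SVP as the reference, B3LYP-D3(BJ)/def2-TZVP//B3LYP-D3(BJ)/def2-SVP gives a barrier, counted from the separated molecules, that is 2.7 kcal/mol higher, in electronic energy in the gas phase. Likewise, with B3LYP-D3(BJ)/def2-SVP as the reference, ωB97X-D/def2-SVP//B3LYP-D3(BJ)/def2-SVP gives a barrier, counted from the separated molecules, that is 3.5 kcal/mol higher, in electronic energy in the gas phase. And with B3LYP-D3(BJ)/def2-SVP as the reference, M06-2X/6-311+G(d,p)//B3LYP-D3(BJ)/def2-SVP gives a barrier, counted from the separated molecules, that is 4.9 kcal/mol higher, in electronic energy in the gas phase.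

Where does the step lead, once past the saddle point? The calculation finds a -49.7 kcal/mol reaction energy between the minima at the two ends of the path, in electronic energy at ωB97M-V/def2-TZVP//B3LYP-D3(BJ)/def2-SVP in the gas phase. The computed path also has a -45.1 kcal/mol reaction energy between the minima at the two ends of the path, in electronic energy at B3LYP-D3(BJ)/def2-SVP in the gas phase.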